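Two bonds have to break in `COC[C@@H:7]1[O:3][O:4][O:2][CH2:9]1>>[O+:2]([O-:4])=[CH2:9].COC[CH:7]=[O:3]`: C9-C7, the carbon-carbon bond of the ring, and O4-O3, one of its two oxygen-oxygen bonds. The step drawn here, read from left to right, is a cycloreversion of a primary ozonide to a carbonyl oxide and a carbonyl compound.

The reactant is a ring of five atoms: C7, O3, O4, O2 and C9 in that sequence, with C9 closing back onto C7. The three oxygens form an unbroken chain, and each end of that chain is held by one of the two ring carbons: O3 on C7 and O2 on C9. Those two carbons are different. C9 is a plain methylene carbon with two hydrogens. C7 carries one hydrogen and a methoxymethyl group, and as drawn it is a stereocentre with four different neighbours. The ether oxygen of that group lies outside the ring, and the side chain takes no part in the bond changes. The reactant carries no formal charges.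

Cutting the ring at C9-C7 and O4-O3 leaves two fragments, one of three ring atoms, C9, O2 and O4, and one of two, C7 and O3. The second oxygen-oxygen bond of the ring stays in place, and O4 remains attached to O2. In the three-atom fragment, C9-O2 rises to a double bond, giving the carbonyl oxide, with a formal positive charge on O2 and a formal negative charge on O4, while C9 keeps its two hydrogens. In the two-atom fragment, O3-C7 rises to a double bond, giving an aldehyde in which C7 keeps its hydrogen and its methoxymethyl group and, with three neighbours, is no longer a stereocentre.

Both barriers count from the reactant at its lowest located minimum, at B3LYP-D3(BJ)/def2-SVP, with geometries and harmonic frequencies of that level, as an ideal gas at 298.15 K and 1 atm; in this class one molecule passes through the saddle point. From electronic to Gibbs free energy a barrier adds three changes: zero-point energy, thermal enthalpy, and entropy times minus the temperature. This reaction's barrier: 16.6 kcal/mol in electronic energy, 14.2 kcal/mol in free energy; the correction is -2.4 kcal/mol. By itself the entropy term is -0.4 kcal/mol: on one molecule's way to the saddle point, translation and nearly all rotation stay as they were. 32 reactions counted for the class: a median correction of -2.1 kcal/mol, four in five between -2.5 kcal/mol and -1.6 kcal/mol; here it lies inside that range. Taking 2.1 kcal/mol off the electronic barrier of each of these reactions gave the one in free energy to within 0.5 kcal/mol in at least four cases in five: the margin to keep. 16.6 kcal/mol less 2.1 kcal/mol leaves 14.5 kcal/mol; computed: 14.2 kcal/mol; the gap, 0.3 kcal/mol, lies inside the margin.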